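`C=C(O)/[CH:1]=[CH:8]/[C:4](=[O:5])[NH2:7]`

Start with the groups on the atoms that take part. C4 is a carbonyl carbon: it carries O5 as a double-bonded oxygen and N7 as an unsubstituted amino group, and this is the carbon of a primary amide. C8 stands next to it and bears one hydrogen. C8 is double-bonded to C1, which also bears one hydrogen, and this alkene is drawn E. On its other side C1 is joined to an enol carbon, which carries a hydroxyl group and is double-bonded to a methylene end. The step as drawn is `C=C(O)/[CH:1]=[CH:8]/[C:4](=[O:5])[NH2:7]>>C=C(O)[CH:1]([CH:8]=[C:4]=[O:5])[NH2:7]`. What is called its class here: steps of two public data sets, computed anew, whose bonds form, break and change in order between the same elements and in the same pattern as this one's.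

Reactant and product are isomers: one molecule goes in, one comes out, and nothing is gained or lost. Reading across the arrow, the amide nitrogen leaves its carbonyl carbon and lands on the alkene carbon two atoms along the chain. N7-C1 forms as the new bond. C4-N7 breaks, and with it the amide is gone. C8-C1 drops to a single bond, and C4-C8 rises to a double bond. C4-O5 is drawn as a double bond on both sides of the arrow. The amino group keeps both of its hydrogens, and the hydroxyl group and the methylene end appear unchanged on both sides. At the saddle point N7, C4, C8 and C1 form a ring of four atoms, and O5 lies outside that ring. In the product C1 is a saturated carbon bearing the amino group, one hydrogen, the enol carbon and C8, while C8, C4 and O5 make up a ketene, with C4 bonded to C8 and O5 alone.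

Barriers from the minimum at the reactant end of the path, in electronic energy, in the gas phase, on geometries optimised at B3LYP-D3(BJ)/def2-SVP. 57.9 kcal/mol at B3LYP/def2-SVP, 57.2 kcal/mol at B3LYP-D3(BJ)/def2-SVP: this step's barrier moves by -0.7 kcal/mol between the two. That move has a median of -0.4 kcal/mol in its class (181 steps computed alike) and runs from -1.1 kcal/mol to +0.1 kcal/mol in eight of ten: this step lies inside that span. The class's median move, -0.4 kcal/mol, is small: what counts on a next step of this class computed alike is the allowance: the barrier at B3LYP/def2-SVP with the median added came within 0.7 kcal/mol of the barrier at B3LYP-D3(BJ)/def2-SVP in eight of ten or more of these steps. For this step too the sum came within the allowance: 57.5 kcal/mol, 0.3 kcal/mol from its barrier at B3LYP-D3(BJ)/def2-SVP; taken as it is, the barrier at B3LYP/def2-SVP misses that at B3LYP-D3(BJ)/def2-SVP by 0.7 kcal/mol; this step is one of the 181 steps counted.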